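`Cl[C:8]#[N+:7][O-:9].COC(=O)[C:6](SC)=[CH2:1]`

The reacting atoms form a ring of five atoms: C6, C8, N7, O9 and C1, read around from the alkene carbon that carries the substituents. Two molecules supply these atoms. One is chloro nitrile oxide, `Cl[C:8]#[N+:7][O-:9]`, a chain of three atoms, C8, N7 and O9, with a chlorine on C8. As drawn, C8 and N7 share a triple bond, N7 carries a formal positive charge and O9 a formal negative charge. The other is `COC(=O)[C:6](SC)=[CH2:1]`, a methyl acrylate with a methylthio group on the carbon that bears the ester. That carbon is C6. It holds the methyl ester group and the sulfur of the methylthio group, and it has no hydrogen. Its double-bond partner, C1, is a methylene end with two hydrogens and no other group.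

In this one step, C8-C6 forms at one side of the ring and O9-C1 forms at the other. In the same step, C8-N7 drops to a double bond and C6-C1 drops to a single bond. The chlorine, the ester group and the methylthio group stay on the atoms that carried them at the start.

The product is `COC(=O)[C@@:6]1(SC)[C:8](Cl)=[N:7][O:9][CH2:1]1`, an isoxazoline with a five-membered ring. Going around that ring from O9, the next atom is N7. Then comes C8, which holds the chlorine, and then C6, which holds the ester group and the methylthio group. C6 now has four different neighbours and is a stereocentre, drawn here as one mirror-image form. C1 closes the ring as a methylene group with its two hydrogens, lying between C6 and O9. The chlorine and the two groups on C6 therefore stand on neighbouring ring atoms. Nothing leaves: every atom of the two starting molecules is in the product.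

For this reaction's class there is a card, counted over 48 reactions that we computed ourselves; as drawn, each is a 1,3-dipolar cycloaddition of a nitrile oxide to an alkene, and each has a path that joins its two ends; all of them are computed here along the path that bonds the substituted carbon of the alkene to the carbon end of the dipole, pair a nitrile oxide with a 1,1-disubstituted alkene, and vary in the group on the nitrile oxide's carbon and in the group on the acrylate carbon that bears the ester. Energies are electronic energies at ωB97M-V/def2-TZVP//B3LYP-D3(BJ)/def2-SVP in the gas phase; a barrier counts from the separated molecules. On the card the middle eight tenths of the barriers run from 9.2 kcal/mol to 14.7 kcal/mol, around a median of 11.9 kcal/mol. The card's test on itself: each member is left out in turn and given the median of the others; the mean absolute error is 1.8 kcal/mol, and 58% of the estimates lie within two kcal/mol. For this reaction the estimate, the median of the other members, is 11.9 kcal/mol. Computed for this reaction itself, the barrier is 10.3 kcal/mol. Among the card's barriers this one lies inside the span that holds eight of ten. The estimate came out 1.6 kcal/mol too high, a miss about as large as the card's mean error of 1.8 kcal/mol. At the saddle point, C8-C6: between 2.20 Å and 2.29 Å in eight of ten of the card's reactions, 2.24 Å by the card's estimate, 2.29 Å in the calculation; O9-C1: between 2.11 Å and 2.25 Å in eight of ten of the card's reactions, 2.20 Å by the card's estimate, 2.23 Å in the calculation. The saddle point is early, judged by how far the bond changes have come.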